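`N#CC[C:3]#[N+:8][S-:7].CC[C:4](C1CC1)=[O:1]`

Read off the drawing, a cyanomethyl group sits on C3 of the left-hand molecule, next to the nitrogen N8, while an ethyl group and a cyclopropyl ring sit on the carbonyl carbon C4 of the right-hand partner: `N#CC[C:3]#[N+:8][S-:7].CC[C:4](C1CC1)=[O:1]>>CC[C@@:4]1(C2CC2)[C:3](CC#N)=[N:8][S:7][O:1]1`. As drawn, from left to right, this step is a 1,3-dipolar cycloaddition of a nitrile sulfide to a carbonyl group. This way round is one of two ways in which these two partners could add; calculation alone does not settle which way such partners take in an experiment. The reactant side holds two separate molecules. In the nitrile sulfide, C3 is triply bonded to N8, with a formal plus charge on N8 and a formal minus charge on the end atom S7. The other partner is ethyl cyclopropyl ketone, in which C4 is doubly bonded to O1. The product side holds one neutral molecule, built around a five-membered ring of two carbons, one nitrogen, one sulfur and one oxygen. Two new bonds join the partners: C3-C4 forms between the nitrile sulfide's carbon and the carbonyl carbon, and S7-O1 forms between the sulfur end and the carbonyl oxygen. As drawn, no pair of bonded atoms comes apart. C3-N8 is a double bond on the product side, and C4-O1 drops to a single bond. The formal charges on N8 and S7 are gone. C4 is a stereocentre on the product side, drawn as one of its two mirror-image forms; neither reactant has a stereocentre. A single level serves throughout, B3LYP-D3(BJ)/def2-SVP in the gas phase, for geometries and harmonic frequencies too; throughout this class two molecules become one; both reaction energies are differences between the separate, relaxed molecules of the two sides, product side less reactant side. This step's reaction energy: -16.4 kcal/mol in electronic energy, -13.4 kcal/mol with zero-point energy; the correction is +3.0 kcal/mol. Zero-point energy is what vibrations hold even at absolute zero; one molecule made from two has more vibrations than the two had together. Taking every class together, over 22,029 computed steps in which two molecules become one, none larger than 28 non-hydrogen atoms, the median correction is +4.5 kcal/mol, four in five from +3.4 kcal/mol to +5.6 kcal/mol; for a similar step of a class not counted here: add 4.5 kcal/mol to its electronic reaction energy; margin 1.1 kcal/mol. That margin comes from the classes counted, most of them cycloadditions, and holds less often outside them. Counting this class alone, 63 steps give a median correction of +3.7 kcal/mol, four in five between +3.1 kcal/mol and +4.6 kcal/mol; this step's own correction lies under that range. The finer rule puts the reaction energy with zero-point energy of a further step of the class at its electronic reaction energy plus 3.7 kcal/mol, margin 0.9 kcal/mol, as far as that range reaches from the median; the margins told here describe the correction's spread, not the reaction energy's accuracy. The coarser rule, worked on this step, gives -11.9 kcal/mol where the calculation has -13.4 kcal/mol: 1.5 kcal/mol apart, outside the coarser rule's margin of 1.1 kcal/mol. With the class's median instead, -16.4 kcal/mol plus 3.7 kcal/mol makes -12.7 kcal/mol, 0.7 kcal/mol away from the computed -13.4 kcal/mol, inside the class's margin of 0.9 kcal/mol; here the class's rule comes nearer; a step beyond the end of the class's range that lies nearer the median can still lie inside the class's margin, which is that range's longer side. On the same geometries the more reliable ωB97M-V/def2-TZVP gives this step an electronic reaction energy of -27.7 kcal/mol.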